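Look at which bonds have to break and which have to change in this reaction: `C/C(c1cccnc1)=[C:5]1\[CH2:9][C:6](=O)[O:3]1>>CC(c1cccnc1)=[C:5]=[CH2:9].O=[C:6]=[O:3]`. As drawn, from left to right, this step is a loss of carbon dioxide from a 4-alkylidene beta-lactone to an allene. Two bonds break, C9-C6 and O3-C5, and no pair of atoms that stands apart in the reactant ends up bonded. What becomes of the other two bonds in play? C5-C9 rises to a double bond, and C6-O3 rises to a double bond.

What is the reactant? It holds a four-membered ring of C5, C9, C6 and O3, so all four ring bonds are the four bonds that change. What sits on those ring atoms? C9 is a methylene carbon, with two hydrogens and no other substituent. C6 is the carbonyl carbon of the ring ester: it carries a double bond to an oxygen outside the ring, and that oxygen has no label. O3 is the ring oxygen, bonded to C5 and C6 and carrying nothing else. C5 has no hydrogen; outside the ring it carries a double bond to an unlabelled carbon, and that carbon bears a methyl group and a pyridine ring. How is the pyridine attached? Through a ring carbon with one further ring carbon between it and the nitrogen. None of these outer groups has a bond that changes in the step.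

And what is new on the right? The ring is gone and two molecules stand in its place. In the allene, C5 sits between two double bonds, one of them to C9, now a terminal methylene. In carbon dioxide, C6 bears two double bonds to oxygen, one of them to O3.

Geometries from B3LYP-D3(BJ)/def2-SVP; on them electronic energies in the gas phase, barriers from the reactant at its lowest located minimum. This step's barrier reads 48.7 kcal/mol at B3LYP-D3(BJ)/def2-SVP and 52.4 kcal/mol at ωB97M-V/def2-TZVP, a move by +3.7 kcal/mol. Over 39 steps of the class, computed alike, that change has a median of +3.8 kcal/mol; its middle eight tenths run from +3.2 kcal/mol to +4.4 kcal/mol: this step lies inside that span. For a next step of this class computed alike: add the class's median to the barrier at B3LYP-D3(BJ)/def2-SVP and allow for 0.6 kcal/mol: in eight of ten or more of these steps the sum lay that near the barrier at ωB97M-V/def2-TZVP. On this step itself 48.7 kcal/mol with the median added gives 52.5 kcal/mol, 0.1 kcal/mol from the 52.4 kcal/mol at ωB97M-V/def2-TZVP: within that allowance; taken as it is, the barrier at B3LYP-D3(BJ)/def2-SVP misses that at ωB97M-V/def2-TZVP by 3.7 kcal/mol; this step is itself among the 39 steps counted.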